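Look at what sits on the reacting atoms in the reaction as drawn: `Clc1cccc([C:7]#[CH:8])c1.C[S:4][OH:5]>>C[S@:4]([C:7](c1cccc(Cl)c1)=[CH2:8])=[O:5]`. What does C7 carry? It carries the aryl ring, with its chlorine in the meta position, and a triple bond joins it to C8. And C8? It is the end carbon of the alkyne, with its one hydrogen. In the other molecule, S4 bears a methyl group and O5, and O5 bears H5. Now compare the two sides. C8-H5 forms, C7-S4 forms and O5-H5 breaks: two bonds form and one breaks. C8-C7 is drawn triple on the left and double on the right, and S4-O5 goes from single to double. On the right, S4 carries the methyl group, O5 and C7.

The step drawn here, read from left to right, is a syn addition of a sulfenic acid to an alkyne over five centres, giving the vinyl sulfoxide.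

The geometries of the saddle point and of the minima on both sides were optimised at B3LYP-D3(BJ)/def2-SVP. Each of the other three levels in this case is a single point on those geometries. You now have two open questions. How high is the barrier to this step? And how far apart do its values lie from level to level? One convention for the energies to come: what follows is electronic energy at B3LYP-D3(BJ)/def2-SVP in the gas phase, with each barrier counted from the separated molecules, wherever nothing else is named.

Begin with the level that keeps the functional and changes the basis set. Set against B3LYP-D3(BJ)/def2-SVP, B3LYP-D3(BJ)/6-31G(d)//B3LYP-D3(BJ)/def2-SVP moves the barrier, counted from the separated molecules, by 0.2 kcal/mol: the two values count as about the same; both barriers are in electronic energy in the gas phase. Which level comes next? You take the one with another functional and another basis set. Set against B3LYP-D3(BJ)/def2-SVP, PBE0-D3(BJ)/def2-TZVP//B3LYP-D3(BJ)/def2-SVP lowers the barrier, counted from the separated molecules, by 1.7 kcal/mol; both barriers are in electronic energy in the gas phase. And the remaining one? Its name differs in both parts as well. Set against B3LYP-D3(BJ)/def2-SVP, ωB97X-D/6-311+G(d,p)//B3LYP-D3(BJ)/def2-SVP raises the barrier, counted from the separated molecules, by 8.7 kcal/mol; both barriers are in electronic energy in the gas phase.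

Now for the barriers themselves, in the same order of levels, with the geometry's own level at the head. The calculation starts you from a 6.2 kcal/mol barrier at B3LYP-D3(BJ)/def2-SVP in the gas phase, in electronic energy, above the separated molecules. With the basis set swapped, you read a 6.4 kcal/mol barrier at B3LYP-D3(BJ)/6-31G(d)//B3LYP-D3(BJ)/def2-SVP in the gas phase, in electronic energy, above the separated molecules. The next level carries a 4.5 kcal/mol barrier at PBE0-D3(BJ)/def2-TZVP//B3LYP-D3(BJ)/def2-SVP in the gas phase, in electronic energy, above the separated molecules. The remaining one carries a 14.9 kcal/mol barrier at ωB97X-D/6-311+G(d,p)//B3LYP-D3(BJ)/def2-SVP in the gas phase, in electronic energy, above the separated molecules.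

What about the far end of the path, the vinyl sulfoxide `C=C(c1cccc(Cl)c1)[S@@](C)=O`? Take the levels in the same order once more. The geometry's own level has a reaction energy of -27.0 kcal/mol at B3LYP-D3(BJ)/def2-SVP in the gas phase, in electronic energy, between the separate, relaxed molecules of the two sides. With the basis set swapped, you read a reaction energy of -31.7 kcal/mol at B3LYP-D3(BJ)/6-31G(d)//B3LYP-D3(BJ)/def2-SVP in the gas phase, in electronic energy, between the separate, relaxed molecules of the two sides. The next level carries a reaction energy of -38.0 kcal/mol at PBE0-D3(BJ)/def2-TZVP//B3LYP-D3(BJ)/def2-SVP in the gas phase, in electronic energy, between the separate, relaxed molecules of the two sides. The remaining one carries a reaction energy of -24.4 kcal/mol at ωB97X-D/6-311+G(d,p)//B3LYP-D3(BJ)/def2-SVP in the gas phase, in electronic energy, between the separate, relaxed molecules of the two sides. Outside that comparison, ωB97M-V/def2-TZVP, which benchmarks usually find more accurate, gives this step a barrier of 12.3 kcal/mol and a reaction energy of -31.6 kcal/mol on the same geometries.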